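Begin at the reactant end of the path, before any bond has started to change. One open-chain molecule stands there, and the step as drawn takes it to one ring: `COC(=O)[C:2](/[CH:4]=[CH:3]/c1ccc(OC)cc1)=[N+:8]=[N-:6]>>COC(=O)[C:2]1=[CH:4][C@@H:3](c2ccc(OC)cc2)[N:6]=[N:8]1`.

The step drawn here, read from left to right, is a 1,5-electrocyclisation of a vinyldiazo compound to a 3H-pyrazole.

What does the reactant carry, atom by atom? C2 is the carbon of the diazo group: it is bound to N8, and N8 is bound to N6, where the chain stops. N8 carries a formal positive charge and N6 a formal negative one. C2 has two other neighbours: the methyl ester group, joined through its carbonyl carbon, and C4. C4 and C3 share a double bond, and each of them bears one hydrogen. C3 also bears the para-methoxyphenyl group, whose methoxy group stands para to the bond that joins the phenyl ring to C3.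

Which atoms have to meet? Along the chain, the five atoms N6, N8, C2, C4 and C3 lie in a row, and its two ends are N6 and C3. The new bond joins those two ends: C3-N6 forms and closes a ring of five atoms.

What becomes of the other bonds in that row? C4-C2 rises to a double bond. C3-C4 drops to a single bond, and so does C2-N8. N8-N6 is drawn as a double bond on both sides of the arrow. No bond breaks in this step: every atom stays joined to the neighbours it had in the reactant.

What stands at the reacting atoms once the ring is drawn? N6 and N8 bear no substituent, and each is bound only to the other and to its one ring carbon. C3 now holds four different neighbours, namely its hydrogen, the para-methoxyphenyl group, C4 and N6, and the product is drawn with a defined configuration there. C4 keeps its one hydrogen and lies between C2 and C3. The ester group and the aryl group therefore stand on the two ring carbons on either side of C4. C2 keeps the methyl ester group, and the ring holds it next to N8 and C4.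

Energies are electronic, at B3LYP-D3(BJ)/def2-SVP in the gas phase, counted from the minimum at the reactant end of the path; how far a bond has come means the share made of its change in Wiberg bond order between the path's two ends. This step's barrier is 26.6 kcal/mol and its reaction energy +6.6 kcal/mol. The saddle point in numbers: C3-N6 2.16 Å (bond order 0.43).

At the saddle point the forming bond has come 41% of its way; its class, 58 steps computed alike, has a median of 41%, with eight of ten from 38% to 43%: this step lies inside that span. Of these steps the half with a reaction energy of -2.4 kcal/mol or under has its saddle points at a median of 40%, the other half at 42%: in this class the bonds have come less far at the saddle points of the steps with the lower reaction energies; this step is of the half with the higher reaction energies. Its class beside two others computed alike, in the order of their median reaction energies; each gives that median and the median of how far the bonds have come at the saddle points: a Curtius rearrangement, 165 steps: -47.7 kcal/mol, 35%; a hetero-Diels-Alder reaction of a diene with a heterodienophile, 614 steps: -15.4 kcal/mol, 43%; this step's class, 58 steps: -2.4 kcal/mol, 41%. In this step's class the bonds have come within 3 points of the class's median in eight of ten or more of the steps: so much to allow for on a next step of the class; less far the lower that next step's reaction energy. On the same geometries the more reliable ωB97M-V/def2-TZVP gives this step a reaction energy of -2.6 kcal/mol. Whether the step is uphill or downhill therefore depends on the level. At ωB97M-V/def2-TZVP the median reaction energy for this step's class would be about -9 kcal/mol in place of -2.4 kcal/mol. At ωB97M-V/def2-TZVP the median reaction energy for the Curtius rearrangement would be about -56 kcal/mol in place of -47.7 kcal/mol.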